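One bond has to break and none has to form: in `C[C@@H:7]1[C:2](=O)[CH:6]=[C:8]1c1ccc(C#N)cc1>>C/[CH:7]=[C:8](/c1ccc(C#N)cc1)[CH:6]=[C:2]=O`, C2-C7 breaks. The drawing demands further changes in the same step. C2-C6 rises to a double bond, C8-C7 rises to a double bond, and C6-C8 drops to a single bond. The reactant is a four-membered ring with a ketone carbonyl, a methyl group, and an aryl ring that carries a cyano group. The methyl group stands on C7 and the aryl ring on C8.

The step drawn here, read from left to right, is an electrocyclic ring opening of a cyclobutenone to a vinylketene.

What has to be known before anyone quotes a barrier for this step? How high does the saddle point stand? In which kind of energy is that height counted? What happens to the figure when the level changes on the same structures? And where does the step end?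

A convention comes ahead of any number: what follows is electronic energy at ωB97M-V/def2-TZVP on geometries from B3LYP-D3(BJ)/def2-SVP in the gas phase wherever nothing else is named, with each barrier counted from the reactant at its lowest located minimum. On that footing, the calculation assigns the step a barrier of 31.2 kcal/mol above the reactant at its lowest located minimum, in electronic energy at ωB97M-V/def2-TZVP//B3LYP-D3(BJ)/def2-SVP in the gas phase.

That figure describes motionless nuclei, and a careful reader asks what vibration does to it. Including the zero-point term brings us to a barrier of 29.5 kcal/mol above the reactant at its lowest located minimum, in electronic energy with zero-point energy at ωB97M-V/def2-TZVP//B3LYP-D3(BJ)/def2-SVP in the gas phase.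

The enthalpy of activation is the enthalpy of the transition state minus that of the reactant, with the zero-point term and the thermal terms added to each electronic energy. The step then shows a barrier of 29.5 kcal/mol above the reactant at its lowest located minimum, in enthalpy at ωB97M-V/def2-TZVP//B3LYP-D3(BJ)/def2-SVP in the gas phase.

What does free energy say? The harmonic treatment brings a barrier of 29.7 kcal/mol above the reactant at its lowest located minimum, in free energy (harmonic, 1 atm) at ωB97M-V/def2-TZVP//B3LYP-D3(BJ)/def2-SVP in the gas phase. Does the treatment of the low modes matter? With the correction applied, the step has a barrier of 29.6 kcal/mol above the reactant at its lowest located minimum, in free energy (low modes after Grimme, 1 atm) at ωB97M-V/def2-TZVP//B3LYP-D3(BJ)/def2-SVP in the gas phase.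

The standard state remains to be tested. In harmonic form, the new reference gives a barrier of 29.7 kcal/mol above the reactant at its lowest located minimum, in free energy (harmonic, 1 M) at ωB97M-V/def2-TZVP//B3LYP-D3(BJ)/def2-SVP in the gas phase. With the low modes corrected, the same reference gives a barrier of 29.6 kcal/mol above the reactant at its lowest located minimum, in free energy (low modes after Grimme, 1 M) at ωB97M-V/def2-TZVP//B3LYP-D3(BJ)/def2-SVP in the gas phase.

One level has carried everything so far, and the sceptic wants to see the others.

Level after level on the same structures (the saddle point and the minima on both sides, from B3LYP-D3(BJ)/def2-SVP), the barrier in electronic energy above the reactant at its lowest located minimum in the gas phase reads 28.3 kcal/mol at B3LYP-D3(BJ)/def2-SVP, 30.6 kcal/mol at M06-2X/6-311+G(d,p), 31.5 kcal/mol at M06-2X/6-31G(d), 32.6 kcal/mol at ωB97X-D/6-311+G(d,p) and 31.2 kcal/mol at ωB97M-V/def2-TZVP.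

Each comparison needs a fixed reference, and the natural one is the level that supplied the geometries. Taking that reference, in electronic energy in the gas phase, the change from B3LYP-D3(BJ)/def2-SVP to M06-2X/6-311+G(d,p)//B3LYP-D3(BJ)/def2-SVP raises the barrier, counted from the reactant at its lowest located minimum, by 2.3 kcal/mol. Next, in electronic energy in the gas phase, the change from B3LYP-D3(BJ)/def2-SVP to M06-2X/6-31G(d)//B3LYP-D3(BJ)/def2-SVP raises the barrier, counted from the reactant at its lowest located minimum, by 3.2 kcal/mol. Third, in electronic energy in the gas phase, the change from B3LYP-D3(BJ)/def2-SVP to ωB97X-D/6-311+G(d,p)//B3LYP-D3(BJ)/def2-SVP raises the barrier, counted from the reactant at its lowest located minimum, by 4.3 kcal/mol.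

Where does the step lead?

The step has a reaction energy between the minima at the two ends of the path, in electronic energy at B3LYP-D3(BJ)/def2-SVP in the gas phase that comes to -0.4 kcal/mol.

It also has a reaction energy between the minima at the two ends of the path, in electronic energy at ωB97M-V/def2-TZVP//B3LYP-D3(BJ)/def2-SVP in the gas phase that comes to 0.5 kcal/mol.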